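`c1cncc([C:5]2=[CH:9][C@H:8]3O[C@@H:4]2[CH:2]=[CH:6]3)c1`

A pyridine ring sits on C5, and it is the one substituent in this reaction: `c1cncc([C:5]2=[CH:9][C@H:8]3O[C@@H:4]2[CH:2]=[CH:6]3)c1>>[CH:6]#[CH:2].c1cncc(-[c:5]2[cH:4]o[cH:8][cH:9]2)c1`. The step drawn here, read from left to right, is a retro-Diels-Alder loss of an alkyne from a 7-oxanorbornadiene to a furan.

C5 carries the pyridine ring through a ring carbon, with one further ring carbon between the joining carbon and the nitrogen. C5 holds no hydrogen. It is double-bonded to C9, which carries one hydrogen, and single-bonded to C4. C9 is bonded to C8. C4 and C8 are the two bridgehead carbons: each carries one hydrogen, and the ring oxygen links them. The other double bond of the reactant joins C2 and C6. Each of these two carbons carries one hydrogen and no other group. C2 is bonded to C4, and C6 is bonded to C8. Read from the bridgeheads, then, the pyridine ring stands on the carbon next to C4, while the carbon next to C8 carries a hydrogen.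

Now for what changes. C4-C2 breaks and C8-C6 breaks, in the same step. These two bonds tie the unit of C2 and C6 to the rest of the molecule, so that unit leaves as acetylene, with its two hydrogens still in place. C6-C2 rises to a triple bond. In the part that stays behind, C4-C5 rises to a double bond, C9-C8 rises to a double bond, and C5-C9 drops to a single bond. The ring oxygen keeps its bonds to C4 and C8. Those two carbons, C5, C9 and the oxygen make up the five-membered ring of the furan. The pyridine ring stays on C5 throughout, held by the same bond, and in the furan C5 has C4 between itself and the oxygen on one side of the ring. The drawn products are thus two separate molecules: acetylene, and the furan with its pyridine ring on C5.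

How far a bond has come means the share that it has made of its change in Wiberg bond order between the path's two ends; energies are electronic, at B3LYP-D3(BJ)/def2-SVP, in the gas phase, counted from the minimum at the reactant end of the path. The step has a barrier of 36.9 kcal/mol and a reaction energy of +11.7 kcal/mol. The saddle point in numbers: C4-C2 2.10 Å (bond order 0.42) and C8-C6 2.23 Å (bond order 0.36). On the mean the two breaking bonds have come 60% of their way at the saddle point; the 90 steps of its class computed alike show a median of 60%, eight of ten between 59% and 62%: this step lies at that median. These steps split at their median reaction energy, +11.2 kcal/mol: the less uphill half has its saddle points at a median of 60%, the other half at 61%: in this class the two halves do not part clearly; this step is of the more uphill half. From class to class: of the 87 classes computed alike, the third whose median reaction energies are the most downhill (-107.9 kcal/mol to -31.5 kcal/mol) has its classes' saddle points at a median of 27%, the middle third 39%, the third at the uphill end (-9.5 kcal/mol to +39.7 kcal/mol) 51%; this step's class, at +11.2 kcal/mol, is of the last third; for related steps textbooks know this direction, the more downhill the earlier the saddle point, as the Hammond postulate.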